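Which bonds must be made and broken in the step `COC(C[C:4]#[CH:9])OC.C[S:5][OH:6]>>COC(C/[CH:4]=[CH:9]/[S@:5](C)=[O:6])OC`, and what stands at the reacting atoms on each side of it?

Two bonds must form, C4-H6 and C9-S5, and one must break, O6-H6. The step drawn here, read from left to right, is a syn addition of a sulfenic acid to an alkyne over five centres, giving the vinyl sulfoxide.

The left side holds two molecules. One is a terminal alkyne with a dimethyl acetal group one methylene away from the triple bond; C4 is its inner alkyne carbon and C9 its end carbon, which carries one hydrogen. The other is methanesulfenic acid, whose hydroxyl hydrogen is H6 on O6 and whose sulfur, S5, carries a methyl group. The right side holds one molecule, the vinyl sulfoxide. The former H6 now stands on the inner carbon C4, and S5 stands on the end carbon C9. C4-C9, drawn triple in the alkyne, is drawn double in the product. The sulfur-oxygen bond, drawn single in the acid, is drawn double in the sulfoxide, and O6 carries no hydrogen there. Across C4-C9 the methylene on C4 and S5 on C9 are drawn trans, which places H6 and S5 cis. S5 is drawn as a stereocentre, with one configuration specified.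

In this class two molecules become one; the level is B3LYP-D3(BJ)/def2-SVP in the gas phase, for geometries and harmonic frequencies too; both reaction energies are differences between the separate, relaxed molecules of the two sides, product side less reactant side. This step has an electronic reaction energy of -26.8 kcal/mol; with zero-point energy it stands at -23.9 kcal/mol: a correction of +2.9 kcal/mol. Every vibration keeps some energy even at absolute zero, its zero-point energy; two molecules end as one, so free motion has turned into further vibrations, and the product side holds more zero-point energy. Across all classes, over 22,029 computed steps in which two molecules become one (none larger than 28 non-hydrogen atoms), the corrections have their median at +4.5 kcal/mol; +3.4 kcal/mol to +5.6 kcal/mol holds four in five; where no class is known, add 4.5 kcal/mol to the electronic reaction energy and keep a margin of 1.1 kcal/mol. That count is mostly of cycloadditions, though, and a whole class of any kind can lie outside its margin. In this one class 289 steps are counted: median correction +2.9 kcal/mol, four fifths of them between +2.7 kcal/mol and +3.1 kcal/mol; the step told here stands inside that range. To estimate the reaction energy with zero-point energy of a further step of this class, add 2.9 kcal/mol to its electronic reaction energy and allow 0.2 kcal/mol, that range's farthest reach from its median; it is the correction's spread that the margin measures: how accurate the reaction energy is at this level is another matter. Here the rule by the count of molecules yields -22.3 kcal/mol and the calculation -23.9 kcal/mol: a gap of 1.6 kcal/mol, outside that rule's margin of 1.1 kcal/mol. The class's rule on this step: -26.8 kcal/mol plus 2.9 kcal/mol gives -23.9 kcal/mol, which is the computed value to the tenth; of the two the class's rule lands nearer.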